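Notes to self on one step, drawing first: `N#C[C@@:6]12[CH:10]=[CH:1][C@@H:8]([CH2:5][CH2:7]1)[C:3](C#N)=[C:2]2C#N>>N#C[c:6]1[cH:10][cH:1][cH:8][c:3](C#N)[c:2]1C#N.[CH2:5]=[CH2:7]`.

A cyano group sits on C6, and C2, right next to it, carries a second one. C3 carries the third, and C3 is bonded to C8, which bears a hydrogen. C10 and C1 each bear a hydrogen as well. C7 is a methylene end bonded to C6, and C5 is a methylene end bonded to C8, with C5 and C7 bonded to each other. C6 and C8 are the two bridgeheads, and three bridges run between them: C10 and C1, C2 and C3, C5 and C7.

As drawn, from left to right, this step is a retro-Diels-Alder loss of an alkene from a bicyclooctadiene to an arene.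

Two bonds break, C6-C7 and C8-C5. C5-C7 rises to a double bond, and that pair of carbons leaves as the alkene. The other six carbons, C6, C10, C1, C8, C3 and C2, stay as a six-membered ring. C6-C10, C6-C2, C1-C8 and C8-C3 gain double-bond character in the arene. All three cyano groups stay on the ring, on neighbouring carbons.

Open questions for these notes: how high is the saddle point between these two structures, what value does each level of theory give for it, and what lies between the two ends of the step?

The saddle point and the minima on both sides were optimised at B3LYP-D3(BJ)/def2-SVP in the gas phase, and every other level here is a single point on those geometries. The level is B3LYP-D3(BJ)/def2-SVP in the gas phase, the energies are given in electronic energy and a barrier is counted from the reactant at its lowest located minimum, unless something else is named.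

Barriers, then, starting from the level that found the geometries: the calculation has a 27.6 kcal/mol barrier above the reactant at its lowest located minimum, in electronic energy at B3LYP-D3(BJ)/def2-SVP in the gas phase. Keeping the functional and swapping the basis set brings a 27.3 kcal/mol barrier above the reactant at its lowest located minimum, in electronic energy at B3LYP-D3(BJ)/6-31G(d)//B3LYP-D3(BJ)/def2-SVP in the gas phase. A third basis set with that same functional gives a 25.3 kcal/mol barrier above the reactant at its lowest located minimum, in electronic energy at B3LYP-D3(BJ)/def2-TZVP//B3LYP-D3(BJ)/def2-SVP in the gas phase. Now the other functionals, one at a time. The first entry is a 31.6 kcal/mol barrier above the reactant at its lowest located minimum, in electronic energy at M06-2X/def2-TZVP//B3LYP-D3(BJ)/def2-SVP in the gas phase. Next in my notes comes a 33.9 kcal/mol barrier above the reactant at its lowest located minimum, in electronic energy at PBE0-D3(BJ)/def2-SVP//B3LYP-D3(BJ)/def2-SVP in the gas phase. The final entry is a 34.8 kcal/mol barrier above the reactant at its lowest located minimum, in electronic energy at ωB97X-D/def2-TZVP//B3LYP-D3(BJ)/def2-SVP in the gas phase.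

Now the two ends of the step, the reactant against the arene and the alkene, in the same order of levels. The starting entry is a reaction energy that comes to 0.6 kcal/mol between the separate, relaxed molecules of the two sides, in electronic energy at B3LYP-D3(BJ)/def2-SVP in the gas phase. The swap of basis set brings a reaction energy that comes to 0.7 kcal/mol between the separate, relaxed molecules of the two sides, in electronic energy at B3LYP-D3(BJ)/6-31G(d)//B3LYP-D3(BJ)/def2-SVP in the gas phase. The third basis set gives a reaction energy that comes to -4.9 kcal/mol between the separate, relaxed molecules of the two sides, in electronic energy at B3LYP-D3(BJ)/def2-TZVP//B3LYP-D3(BJ)/def2-SVP in the gas phase. Among the other functionals, the calculation has a reaction energy that comes to 2.0 kcal/mol between the separate, relaxed molecules of the two sides, in electronic energy at M06-2X/def2-TZVP//B3LYP-D3(BJ)/def2-SVP in the gas phase. Then comes a reaction energy that comes to 11.1 kcal/mol between the separate, relaxed molecules of the two sides, in electronic energy at PBE0-D3(BJ)/def2-SVP//B3LYP-D3(BJ)/def2-SVP in the gas phase. Closing this set is a reaction energy that comes to 2.9 kcal/mol between the separate, relaxed molecules of the two sides, in electronic energy at ωB97X-D/def2-TZVP//B3LYP-D3(BJ)/def2-SVP in the gas phase.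

Last job for these notes: each barrier set against the one from the level that found the geometries, same order again.

Basis sets come up front. Going from B3LYP-D3(BJ)/def2-SVP to B3LYP-D3(BJ)/6-31G(d)//B3LYP-D3(BJ)/def2-SVP, in electronic energy in the gas phase, moves the barrier, counted from the reactant at its lowest located minimum, by 0.3 kcal/mol: the two values count as about the same. Going from B3LYP-D3(BJ)/def2-SVP to B3LYP-D3(BJ)/def2-TZVP//B3LYP-D3(BJ)/def2-SVP, in electronic energy in the gas phase, lowers the barrier, counted from the reactant at its lowest located minimum, by 2.3 kcal/mol.

Then the other functionals. Going from B3LYP-D3(BJ)/def2-SVP to M06-2X/def2-TZVP//B3LYP-D3(BJ)/def2-SVP, in electronic energy in the gas phase, raises the barrier, counted from the reactant at its lowest located minimum, by 4.0 kcal/mol. Going from B3LYP-D3(BJ)/def2-SVP to PBE0-D3(BJ)/def2-SVP//B3LYP-D3(BJ)/def2-SVP, in electronic energy in the gas phase, raises the barrier, counted from the reactant at its lowest located minimum, by 6.3 kcal/mol. Going from B3LYP-D3(BJ)/def2-SVP to ωB97X-D/def2-TZVP//B3LYP-D3(BJ)/def2-SVP, in electronic energy in the gas phase, raises the barrier, counted from the reactant at its lowest located minimum, by 7.2 kcal/mol.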